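`C[C@@:1]12C(C3CC3)=[CH:3][C@@H:7]([N:2]=[N:4]1)[N:8]=[N:6]2`

A methyl group sits on the reacting carbon C1 and a cyclopropyl group on the ring carbon next to it, in the step `C[C@@:1]12C(C3CC3)=[CH:3][C@@H:7]([N:2]=[N:4]1)[N:8]=[N:6]2>>C[c:1]1c(C2CC2)[cH:3][cH:7][n:2][n:4]1.[N:8]#[N:6]`. The step drawn here, read from left to right, is a retro-Diels-Alder loss of dinitrogen from the bicyclic adduct of an azine and an alkyne. The reactant, `C[C@:1]12[N:4]=[N:2][C@H:7]([CH:3]=C1C1CC1)[N:8]=[N:6]2`, is a bicycle with C1 and C7 as its bridgeheads, and C7 carries one hydrogen. Three bridges of two atoms each join these bridgeheads. One is the carbon-carbon double bond between C3 and the carbon that bears the cyclopropyl group. The second is the nitrogen pair N2 and N4, drawn with a double bond, with N2 on C7 and N4 on C1. The third is the nitrogen pair N8 and N6, also drawn with a double bond, with N8 on C7 and N6 on C1. The product side holds two molecules. One is `C[c:1]1[n:4][n:2][cH:7][cH:3]c1C1CC1`, a pyridazine whose six-membered ring consists of C1, N4, N2, C7, C3 and the carbon bearing the cyclopropyl group. The other is dinitrogen, `[N:8]#[N:6]`, built from N8 and N6. Two bonds break, C1-N6 and N8-C7, and no new connection between atoms appears. N6-N8 rises to a triple bond, while C1-N4, C7-N2 and C7-C3 gain double-bond character. N2-N4, drawn double in the reactant, is a ring bond of the pyridazine.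

Both levels are run on one set of geometries, from B3LYP-D3(BJ)/def2-SVP; a reaction energy is the difference between the separate, relaxed molecules of the two sides; all energies are electronic energies in the gas phase. This step's reaction energy reads -59.1 kcal/mol at B3LYP-D3(BJ)/def2-SVP and -63.3 kcal/mol at B3LYP-D3(BJ)/def2-TZVP, a shift of -4.2 kcal/mol. Within the class, over 44 counted steps, the shift has a median of -4.2 kcal/mol, eight of ten from -4.5 kcal/mol to -4.0 kcal/mol; among those counted, this step lies inside that span. For a further step of this class, the class's rule gives that step's reaction energy at B3LYP-D3(BJ)/def2-TZVP as the one at B3LYP-D3(BJ)/def2-SVP less 4.2 kcal/mol, with a margin of 0.3 kcal/mol, that span's farthest reach from its median; it is the shift's spread that the margin measures: how near either level comes to the true value is another matter. On this step -59.1 kcal/mol less 4.2 kcal/mol gives -63.3 kcal/mol, which is the value computed at B3LYP-D3(BJ)/def2-TZVP to the tenth.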